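`[CH:1]#[N+:5][S-:9].C[C:6](C)=[CH:4]c1ccc(Cl)cc1>>C[C:6]1(C)[S:9][N:5]=[CH:1][C@H:4]1c1ccc(Cl)cc1`

`[CH:1]#[N+:5][S-:9].C[C:6](C)=[CH:4]c1c(F)c(F)c(F)c(F)c1F>>C[C:6]1(C)[S:9][N:5]=[CH:1][C@@H:4]1c1c(F)c(F)c(F)c(F)c1F`

As drawn, from left to right, either reaction is a 1,3-dipolar cycloaddition of a nitrile sulfide to an alkene.

Same in both: the nitrile sulfide, the unsubstituted parent. Its chain runs C1, N5, S9, with one hydrogen on C1, a triple bond C1-N5, a formal plus charge on N5 and a formal minus charge on S9. Same too: the core of the alkene, a double bond C4-C6 with two methyl groups on C6 and one hydrogen on C4.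

Bonds, for both reactions: two bonds form, C1-C4 and S9-C6. Nothing breaks as drawn. C4-C6 drops to a single bond, and C1-N5 is drawn as a double bond in the product.

The one group that changes is the aryl ring on C4. In the 4-chlorophenyl member it is a benzene ring with chlorine at the para position. In the pentafluorophenyl member all five free ring positions carry fluorine. Either way the group is attached directly to C4, and C4 is an end of the new bond C1-C4, so the group sits on a reacting atom.

Each product is a five-membered ring of one sulfur, one nitrogen and three carbons. Going round it: S9, N5, C1, C4, C6. The two methyl groups stay on C6, the aryl ring stays on C4, and the formal charges are gone. C4 is a stereocentre, and each product is drawn as a single enantiomer.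

A barrier means, for both members, the height above the separated molecules; one set of geometries, from B3LYP-D3(BJ)/def2-SVP, serves both levels; all barriers here are electronic energies in the gas phase; no lower barrier is named where the two lie within 1.0 kcal/mol.

The 4-chlorophenyl member comes to a barrier of 5.2 kcal/mol at B3LYP-D3(BJ)/def2-SVP, the pentafluorophenyl member to one of 6.0 kcal/mol, a gap of 0.8 kcal/mol: too close to call.

At B3LYP-D3(BJ)/def2-TZVP, the 4-chlorophenyl member has a barrier of 8.0 kcal/mol and the pentafluorophenyl member one of 9.3 kcal/mol: the 4-chlorophenyl member has the lower one, by 1.3 kcal/mol.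

The 4-chlorophenyl member's barrier moves by +2.8 kcal/mol from B3LYP-D3(BJ)/def2-SVP to B3LYP-D3(BJ)/def2-TZVP, the pentafluorophenyl member's by +3.3 kcal/mol; the pentafluorophenyl member's barrier less the 4-chlorophenyl member's makes a gap of +0.8 kcal/mol before the change and of +1.3 kcal/mol after, a move of 0.5 kcal/mol.

With 522 pairs of 364 reactions of this class counted, 2.7 kcal/mol is the median size of a barrier's move and 0.4 kcal/mol that of a gap's; eight of ten gaps move by 0.8 kcal/mol or less; the order that is called at B3LYP-D3(BJ)/def2-SVP, in 284 pairs, stands at B3LYP-D3(BJ)/def2-TZVP in 254, is turned round in none and is too close to call in 30; this pair is one of those counted.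

When a further pair of the class is taken up, carry the gap over from B3LYP-D3(BJ)/def2-SVP to B3LYP-D3(BJ)/def2-TZVP unchanged and allow 0.8 kcal/mol, which covers eight cases of ten; the barriers themselves move at least twice as far: 2.7 kcal/mol in the median against 0.4 kcal/mol; these numbers leave aside how near either level comes to the truth.

The gap of this pair moves by 0.5 kcal/mol, which lies within the 0.8 kcal/mol of eight in ten; at B3LYP-D3(BJ)/def2-SVP the two are too close to call; at B3LYP-D3(BJ)/def2-TZVP the 4-chlorophenyl member has the lower barrier.

How often such an estimate holds was counted on some computed cases of the class; for further cases it may hold less often.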